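`[CH2:2]=[O+:8][O-:6].CC(=O)/[CH:4]=[CH:5]/N(C)C`

Student: How do I follow this cycloaddition from the two partners to the ring, and what is there to look at on the way?

Tutor: Start with the bonds. Two new bonds have to be made: C2-C5 forms, and O6-C4 forms. Nothing is broken outright as drawn. C2-O8 drops to a single bond, and C5-C4 drops to a single bond as well. The whole change is `[CH2:2]=[O+:8][O-:6].CC(=O)/[CH:4]=[CH:5]/N(C)C>>CC(=O)[C@H:4]1[O:6][O:8][CH2:2][C@@H:5]1N(C)C`.

Now read the two partners. One is `[CH2:2]=[O+:8][O-:6]`, a chain of three atoms: the methylene carbon C2, the central oxygen O8 with a formal positive charge, and the terminal oxygen O6 with a formal negative charge. The other is `CC(=O)/[CH:4]=[CH:5]/N(C)C`. Its alkene carbon C4 carries the acetyl group, and its alkene carbon C5 carries the dimethylamino group. In the product `CC(=O)[C@H:4]1[O:6][O:8][CH2:2][C@@H:5]1N(C)C` the carbon end of the three-atom chain is joined to the carbon that bears the amino group, and the oxygen end is joined to the carbon that bears the acetyl group. The ring as drawn has five members: two oxygens next to each other and three carbons. The transition state that was located is the exo one, with the acetyl carbonyl group s-cis to the C5-C4 double bond.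

That leaves the open questions. How does the path run, in how many stages? Where on it does the transition state lie? How far has each of the two new bonds come at a given place? And how high is the barrier?

Two conventions come before any value. On the bonds: by bond order is meant the Wiberg bond order in the IAO basis, by charge the IAO charge. On the energies: unless something else is named, an energy here is an electronic energy at B3LYP-D3(BJ)/def2-SVP in the gas phase, and a barrier is counted from the complex of the two partners.

As to the form of the path, the path has a single stage.

Look now at the reactant end of the stretch, and there at the two distances between the ends of the three-atom chain and the two alkene carbons. In the calculation, at 1% of the stretch of the path in which the bonds change the electronic energy at B3LYP-D3(BJ)/def2-SVP in the gas phase is 3.1 kcal/mol above the complex of the two partners, with C2-C5 at 2.62 Å (bond order 0.08), O6-C4 at 2.63 Å (0.06).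

Next comes the place of the saddle point. Along the computed path, the transition state lies at 40% of the stretch of the path in which the bonds change. Judged by how far the bond changes have come, the transition state is early.

What about each new bond taken by itself? For the carbon-carbon contact, C2-C5 is half changed at 50% of the stretch of the path in which the bonds change. For the oxygen-carbon contact, O6-C4 is half changed at 59% of that stretch.

It is worth stopping once more beyond the saddle point, with the eye again on the same two distances and their bond orders. There, at 51% of the stretch of the path in which the bonds change the electronic energy at B3LYP-D3(BJ)/def2-SVP in the gas phase is 6.1 kcal/mol above the complex of the two partners, with C2-C5 at 2.02 Å (bond order 0.50), O6-C4 at 2.15 Å (0.38).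

The height of the climb remains. The path's own top corresponds to a 7.3 kcal/mol barrier in electronic energy above the complex of the two partners at B3LYP-D3(BJ)/def2-SVP in the gas phase. A single-point energy on the same geometries yields a 9.5 kcal/mol barrier in electronic energy above the complex of the two partners at ωB97M-V/def2-TZVP//B3LYP-D3(BJ)/def2-SVP in the gas phase.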